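Bonds to make and break in `COc1ccc([C:8]#[N+:1][CH2-:6])cc1.C[Se][CH:2]=[CH2:9]>>COc1ccc([C:8]2=[N:1][CH2:6][C@H:2]([Se]C)[CH2:9]2)cc1`: C8-C9 and C6-C2 form, no bond breaks outright, and C9-C2 drops to a single bond. Now what each partner brings.

`[CH2-:6][N+:1]#[C:8]c1ccc(OC)cc1` brings a three-atom chain: C8, N1, C6. C8 carries a benzene ring with a methoxy group para to it and is triple-bonded to N1. N1 bears the formal plus charge, and C6, a methylene end, bears the formal minus charge. Note to self: both ends of the chain are carbons, and both take a new bond.

`[CH2:9]=[CH:2][Se]C` brings the alkene, a vinyl group on selenium, with a methyl group on the other side of the selenium. Its double bond joins C2, the carbon bonded to selenium, to C9, the terminal methylene. So the ends pair up: C8 goes to C9, and C6 goes to C2. Neither the selenium atom nor the methoxy group picks up a new bond.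

Now the product, `COc1ccc([C:8]2=[N:1][CH2:6][C@H:2]([Se]C)[CH2:9]2)cc1`. Walk around the ring: C8, N1, C6, C2, C9, and back to C8. That makes a five-membered ring with one nitrogen. N1 is double-bonded to C8 there, the drawn triple bond now a double bond, and the formal charges are gone. C8 keeps the aryl ring. C6 is a ring methylene between N1 and C2, and C9 is a ring methylene between C2 and C8. C2 keeps the selenium group and one hydrogen, and it is drawn as a stereocentre. Worth remembering which way round the ring is built: the selenium group and the aryl ring stand on ring atoms that share no bond.

So how high is the saddle point on the way from the complex of these two partners to this ring?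

Energies are electronic, at B3LYP-D3(BJ)/def2-SVP; the barrier is counted from the complex of the two partners; each number in a solvent rests on single points at the gas-phase geometries and is set against the gas phase; 0.5 kcal/mol or less counts as about the same. The calculation finds a barrier of 11.4 kcal/mol in the gas phase for this step. Acetonitrile raises the barrier by 0.8 kcal/mol in the conductor-like model and raises it by 1.0 kcal/mol in SMD. Toluene raises the barrier by 0.4 kcal/mol in the conductor-like model and raises it by 0.2 kcal/mol in SMD: both count as about the same as in the gas phase. In the conductor-like model the barrier comes out about the same in acetonitrile and in toluene: 0.4 kcal/mol apart. By charge is meant the IAO charge. The labelled atoms are C8 on the aryl side, N1 and C6 of the chain, and the alkene carbons C2 and C9; at them C8-C9 and C6-C2 form, and C9-C2 drops to a single bond. At the transition state the labelled atoms bear about as much charge, signs aside, as at the reactant end of the path. Of every 100 steps computed alike whose labelled atoms bear about as much charge, signs aside, at the transition state, acetonitrile in the conductor-like model lowers the barrier in 51, leaves it about the same in 33 and raises it in 16: this step is one of the 16 with the higher barrier; in SMD acetonitrile raises this step's barrier.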